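`O[CH:9]=[O:1].C=C[CH:3]([NH2:2])[CH3:7]`

Two bonds have to form, C9-C7 and O1-H2, and two have to break, C7-C3 and H2-N2. The partners are formic acid, `[O:1]=[CH:9]O`, and the amine `C=C[CH:3]([CH3:7])[NH2:2]`. C9 is the acid carbon and O1 its carbonyl oxygen. C3 carries N2, the methyl carbon C7 and the vinyl group.

What happens to these atoms? The methyl carbon C7 moves from C3 to C9, and H2 moves from N2 to O1. In the same step, C3-N2 rises to a double bond and C9-O1 drops to a single bond. N2 keeps its other hydrogen, C3 keeps its own hydrogen and the vinyl group, and the products are the imine `[H]/N=C/C=C` and the diol `[CH3:7][CH:9](O)[OH:1]`, with two hydroxyl groups on C9.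

Which atoms take part in the saddle point? At the saddle point the reacting atoms form a ring of six atoms: C9, O1, H2, N2, C3 and C7.

Where was that structure found? The saddle point and the minima on both sides were optimised at B3LYP-D3(BJ)/def2-SVP, in gas phase. Every other level here is a single point on those geometries. How high is this barrier, and how far does the number differ from level to level? What follows is electronic energy at B3LYP-D3(BJ)/def2-SVP in the gas phase wherever nothing else is named, with each barrier counted from the separated molecules.

Which way does each shift go, and by how much? In electronic energy in the gas phase, the change from B3LYP-D3(BJ)/def2-SVP to B3LYP/def2-SVP//B3LYP-D3(BJ)/def2-SVP raises the barrier, counted from the separated molecules, by 6.3 kcal/mol.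

Computed on the same structures, in electronic energy in the gas phase, the change from B3LYP-D3(BJ)/def2-SVP to M06-2X/def2-TZVP//B3LYP-D3(BJ)/def2-SVP raises the barrier, counted from the separated molecules, by 9.7 kcal/mol.

On these structures again, in electronic energy in the gas phase, the change from B3LYP-D3(BJ)/def2-SVP to ωB97M-V/def2-TZVP//B3LYP-D3(BJ)/def2-SVP raises the barrier, counted from the separated molecules, by 11.8 kcal/mol.

What, then, are the barriers themselves? With the saddle point and the minima on both sides kept as optimised at B3LYP-D3(BJ)/def2-SVP, the barrier in electronic energy above the separated molecules in the gas phase comes to 66.2 kcal/mol at B3LYP-D3(BJ)/def2-SVP, 72.6 kcal/mol at B3LYP/def2-SVP, 76.0 kcal/mol at M06-2X/def2-TZVP and 78.0 kcal/mol at ωB97M-V/def2-TZVP.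

One question remains: what separates the two sides of the step, the acid and the amine on one, the imine and the diol on the other? The calculation assigns the step a reaction energy in electronic energy between the separate, relaxed molecules of the two sides at B3LYP-D3(BJ)/def2-SVP in the gas phase that comes to 16.9 kcal/mol. Next stands a reaction energy in electronic energy between the separate, relaxed molecules of the two sides at B3LYP/def2-SVP//B3LYP-D3(BJ)/def2-SVP in the gas phase that comes to 15.6 kcal/mol. Then comes a reaction energy in electronic energy between the separate, relaxed molecules of the two sides at M06-2X/def2-TZVP//B3LYP-D3(BJ)/def2-SVP in the gas phase that comes to 14.3 kcal/mol. The list closes with a reaction energy in electronic energy between the separate, relaxed molecules of the two sides at ωB97M-V/def2-TZVP//B3LYP-D3(BJ)/def2-SVP in the gas phase that comes to 15.6 kcal/mol.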